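Take the bonds in `c1ccccc1-c1ccc(-c2[c:7]c(nc(n2)N)OC[CH:2]=[CH2:1])cc1>>c1(-c2ccc(cc2)-c2ccccc2)nc(N)nc2OC[C@@H:2]([c:7]21)[CH2:1]`: C2-C7 has to be made, and C1-C2 becomes a single bond. Nothing on the drawing has to break outright. C7 is the ring carbon that carries the unpaired electron. It sits in a six-membered ring with two nitrogens, between the carbon bearing the allyl oxygen and the carbon bearing the biphenyl group. An amino group stands on the carbon between the two ring nitrogens. C2 is the inner carbon of the allyl double bond, and C1 is its outer methylene end. In the product, C1 hangs outside the new ring as a methylene end with the unpaired electron.

The step is an attack of an aryl radical on an allyl group that makes a five-membered ring.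

How close are C2 and C7 in the transition state, and how much has the C1-C2 double bond stretched there? The computed transition state has C2-C7 measuring 2.27 Å at the saddle and a C1-C2 distance of 1.35 Å in the transition state. For comparison, the computation shows a C1-C2 distance of 1.32 Å at the reactant end of the path. Set against these stand a C2-C7 distance of 1.52 Å at the end of the path and a C1-C2 distance of 1.48 Å at the product end of the path.

Now the energies. For these, counting starts at the minimum at the start of the path, with gas-phase free energy (Grimme's treatment of low modes, 298 K, 1 atm). Both geometries and energies are those of a neural network potential named OrbMol v2.

How high is the climb to that transition state? The computation returns a barrier that comes to 3.3 kcal/mol. And where does the step come out? Its balance is a -30.5 kcal/mol reaction energy from start to end of the path. The barrier rests on one starting conformer. The potential imitates ωB97M-V/def2-TZVPD.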